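Read from the drawing `O=c1o[cH:7][cH:4][cH:5][cH:8]1.O=[N+]([O-])/[CH:2]=[CH:3]/C(F)(F)F>>O=C1O[C@@H:7]2[CH:4]=[CH:5][C@H:8]1[C@@H:2]([N+](=O)[O-])[C@@H:3]2C(F)(F)F`, the two alkene carbons each carry one hydrogen and one group: the nitro group on C2, the trifluoromethyl group on C3. The step drawn here, read from left to right, is a Diels-Alder reaction of a 2-pyrone with an alkene. The left side holds two separate molecules. One is the pyrone, a ring of five carbons and one oxygen, with a carbonyl oxygen on the ring carbon next to that ring oxygen. Its reacting atoms are the two ring carbons flanking the ester group: C7 is bonded to the ring oxygen, C8 to the carbonyl carbon, and each has one hydrogen. Between them lie C4 and C5, also with one hydrogen each. The other molecule is the open-chain alkene, its C2-C3 double bond drawn with the nitro and trifluoromethyl groups on opposite sides. The right side holds one molecule, a bicyclic lactone in which C7 and C8 are bridgeheads linked by three bridges of two atoms each: the ester link, C4 and C5, and C2 and C3. Two bonds form, C8-C2 and C7-C3, so the nitro-bearing carbon is attached to the carbon beside the carbonyl and the trifluoromethyl-bearing carbon to the carbon beside the ring oxygen. No bond breaks. C2-C3 drops to a single bond. C8-C5 and C4-C7 each drop to a single bond, and C5-C4 rises to a double bond. In the product, C7, C8, C2 and C3 are stereocentres, each drawn with a defined configuration and each bearing one hydrogen.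

The energies are electronic, in the gas phase; both levels are run on one set of geometries, from B3LYP-D3(BJ)/def2-SVP; each reaction energy is taken between the separate, relaxed molecules of the two sides. This step's reaction energy reads -30.3 kcal/mol at M06-2X/def2-TZVP and -34.2 kcal/mol at ωB97M-V/def2-TZVP; the shift is -3.9 kcal/mol. Over 317 counted steps of this class, the shift has its median at -4.1 kcal/mol; -4.7 kcal/mol to -3.5 kcal/mol holds eight of ten; among those counted, this step lies inside that span. With a further step of this class in hand, its reaction energy at M06-2X/def2-TZVP less 4.1 kcal/mol stands for the one at ωB97M-V/def2-TZVP, with a margin of 0.6 kcal/mol (how far that span reaches from its median); it is the shift's spread that the margin measures: how near either level comes to the true value is another matter. This step by the rule: -30.3 kcal/mol less 4.1 kcal/mol comes to -34.4 kcal/mol, against -34.2 kcal/mol at ωB97M-V/def2-TZVP; the difference, 0.2 kcal/mol, is inside the margin.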